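The bonds that have to be broken in `C[C@H]1[C@H](Cl)[C@@H:9]2[C:4](=O)[O:8][C@H:2]1[CH:5]=[CH:6]2>>O=[C:4]=[O:8].C[C@H]1[C@H](Cl)[CH:9]=[CH:6][CH:5]=[CH:2]1` are C9-C4 and C2-O8. The step drawn here, read from left to right, is a retro-Diels-Alder loss of carbon dioxide from the bicyclic adduct of a 2-pyrone and an alkene. The reactant `C[C@H]1[C@H](Cl)[C@H:9]2[CH:6]=[CH:5][C@@H:2]1[O:8][C:4]2=O` is a bicycle with bridgeheads C9 and C2, each of which carries one hydrogen. Three bridges of two atoms join these bridgeheads. In the ester bridge, C4 stands on C9 and carries the carbonyl oxygen, while O8 stands on C2. In the alkene bridge, C6 stands on C9 and C5 stands on C2. The third bridge consists of two saturated carbons: the one joined to C9 bears chlorine, and the one joined to C2 bears a methyl group. C4 and O8 leave as carbon dioxide, `O=[C:4]=[O:8]`, and O8-C4 rises to a double bond. The six ring carbons left behind make up the cyclohexadiene `C[C@@H]1[CH:2]=[CH:5][CH:6]=[CH:9][C@H]1Cl`. In this ring, C9-C6 rises to a double bond, C5-C2 rises to a double bond, and C6-C5 drops to a single bond. All barriers rest on electronic energies from B3LYP-D3(BJ)/def2-SVP; no structure was relaxed in a solvent model: each such model acts on the gas-phase geometries as they are; as its zero a barrier has the reactant at its lowest located minimum. This step's barrier stands at 29.8 kcal/mol in a conductor-like polarizable continuum model of acetonitrile and at 30.2 kcal/mol in the SMD (solvation model based on density) continuum model of acetonitrile: a change of +0.4 kcal/mol. Looking at all 400 counted steps of this class, the same change of model shifts the barrier by +0.3 kcal/mol in the median, and by +0.1 kcal/mol to +0.4 kcal/mol in eight of ten; this step is one of the counted; it lies at the upper edge of that span. Where a further step of this class comes in, the class's rule gives that step's barrier in the SMD model of acetonitrile as the one in the conductor-like model of acetonitrile plus 0.3 kcal/mol, the margin being 0.2 kcal/mol (so far does the span reach from its median); what the margin covers is the shift's spread among the counted steps, not a model's error; the margin of this class is larger than half of its median shift (0.2 kcal/mol against 0.3 kcal/mol): in eight of ten counted steps the barrier shifts the same way, by +0.1 kcal/mol at one end and +0.4 kcal/mol at the other. Taking this step as the case, 29.8 kcal/mol plus 0.3 kcal/mol is 30.1 kcal/mol; computed in the SMD model of acetonitrile, the barrier is 30.2 kcal/mol, and that leaves 0.1 kcal/mol, inside the margin; the barrier in the conductor-like model of acetonitrile, left as it is, lies 0.4 kcal/mol from the value computed in the SMD model of acetonitrile. On the same geometries the more reliable ωB97M-V/def2-TZVP puts this step's gas-phase barrier 7.0 kcal/mol higher than B3LYP-D3(BJ)/def2-SVP does.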